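Start with what sits on the reacting atoms. In `C/[CH:2]=[CH:5]/N` the double bond C5-C2 carries an amino group on C5 and a methyl group on C2, each carbon keeping one hydrogen of its own. In `C[CH:1](C)[CH3:3]` the carbon C1 bears two methyl groups and the hydrogen H1, and its neighbour C3 is a methyl carbon that holds H3. The whole change is written as `C/[CH:2]=[CH:5]/N.C[CH:1](C)[CH3:3]>>C[C:1](C)=[CH2:3].C[CH2:2][CH2:5]N`.

Read as drawn, this is the handing over of two hydrogen atoms from one molecule to the other. C1-H1 breaks and C3-H3 breaks on the alkane side. H1-C5 forms and H3-C2 forms on the amine side. C1-C3 rises to a double bond, which gives `[CH2:3]=[C:1](C)C`. C5-C2 drops to a single bond, which gives `C[CH2:2][CH2:5]N`. At the saddle point the reacting atoms form a ring of six: C1, C3, H3, C2, C5 and H1.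

The saddle point and the minima on both sides were optimised at B3LYP-D3(BJ)/def2-SVP in the gas phase; every other level named below is a single point on those structures. For somebody who only wants to know what such a step costs, the open questions are plain ones. How high is the barrier? How far does the number differ when another level is put on the same structures? Which way does each change go?

A convention comes before any energy: barriers are counted from the separated molecules; unless something else is named they are given in electronic energy, in the gas phase, at B3LYP-D3(BJ)/def2-SVP.

The shifts are taken one level at a time, beginning with the level that has the same basis set as the geometry. Going from B3LYP-D3(BJ)/def2-SVP to B3LYP/def2-SVP//B3LYP-D3(BJ)/def2-SVP, in electronic energy in the gas phase, raises the barrier, counted from the separated molecules, by 7.0 kcal/mol. Next in line, going from B3LYP-D3(BJ)/def2-SVP to M06-2X/def2-TZVP//B3LYP-D3(BJ)/def2-SVP, in electronic energy in the gas phase, raises the barrier, counted from the separated molecules, by 8.2 kcal/mol. For the remaining level, going from B3LYP-D3(BJ)/def2-SVP to ωB97M-V/def2-TZVP//B3LYP-D3(BJ)/def2-SVP, in electronic energy in the gas phase, raises the barrier, counted from the separated molecules, by 8.6 kcal/mol.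

Now the barriers themselves, in the same order of levels. At the geometry's own level the calculation finds a 48.0 kcal/mol barrier in electronic energy above the separated molecules at B3LYP-D3(BJ)/def2-SVP in the gas phase. The single point that comes next yields a 55.0 kcal/mol barrier in electronic energy above the separated molecules at B3LYP/def2-SVP//B3LYP-D3(BJ)/def2-SVP in the gas phase. Then there is a 56.2 kcal/mol barrier in electronic energy above the separated molecules at M06-2X/def2-TZVP//B3LYP-D3(BJ)/def2-SVP in the gas phase. The series closes with a 56.6 kcal/mol barrier in electronic energy above the separated molecules at ωB97M-V/def2-TZVP//B3LYP-D3(BJ)/def2-SVP in the gas phase.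

What does the exchange of the two hydrogens cost or return overall? The optimised molecules of the two sides give a 6.1 kcal/mol reaction energy in electronic energy between the separate, relaxed molecules of the two sides at B3LYP-D3(BJ)/def2-SVP in the gas phase. The computed value after that is a 6.0 kcal/mol reaction energy in electronic energy between the separate, relaxed molecules of the two sides at B3LYP/def2-SVP//B3LYP-D3(BJ)/def2-SVP in the gas phase. The two remaining single points give a 4.5 kcal/mol reaction energy in electronic energy between the separate, relaxed molecules of the two sides at M06-2X/def2-TZVP//B3LYP-D3(BJ)/def2-SVP in the gas phase and a 4.3 kcal/mol reaction energy in electronic energy between the separate, relaxed molecules of the two sides at ωB97M-V/def2-TZVP//B3LYP-D3(BJ)/def2-SVP in the gas phase.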